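`[H]/N=[C:9](/N)[N:4](C)[N:3]=[CH2:7]`

Which bonds change in this rearrangement of one molecule, and what barrier does the step have? The bond to be made is C9-N3 and the bond to be broken is N4-C9, in the reaction `[H]/N=[C:9](/N)[N:4](C)[N:3]=[CH2:7]>>[H]/N=[C:9](/N)[N+:3](=[CH2:7])[N-:4]C`. This step is classed by the bonds that change in it: a carbon-nitrogen bond forms and a carbon-nitrogen bond breaks; the other members are steps that start from one molecule, taken from two public data sets and computed anew, that share this pattern. Membership goes by the changing bonds and by which of them share an atom, not by what else the molecule bears; the largest member has 9 non-hydrogen atoms.

The reactant is an open chain and carries no formal charge. N4 is a neutral nitrogen with three single bonds: one to a methyl group, one to C9 and one to N3. C9 is the carbon of an amidine group: besides N4 it bears an amino group and a double bond to an imine nitrogen that carries one hydrogen. N3 has two neighbours, N4 and the methylene carbon C7, and its double bond goes to C7. C7 bears two hydrogens and stands at the end of the chain. The amidine carbon C9 therefore exchanges one nitrogen partner for the neighbouring one: it stands on N4 in the reactant and on N3 in the product. What is new in the product is the C9-N3 bond and a pair of formal charges on adjacent nitrogens. N3 now bears C9, N4 and C7, with a formal positive charge; N4 now bears the methyl group and N3, with a formal negative charge.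

One level throughout, B3LYP-D3(BJ)/def2-SVP, geometries and harmonic frequencies included; 298.15 K, an ideal gas at 1 atm; in this class one molecule passes through the saddle point; each barrier is taken from the minimum at the reactant end of the path. Three terms lead from the electronic barrier to the free energy of activation: zero-point energy, thermal enthalpy, and minus the temperature times the entropy, each as a change. This step has an electronic barrier of 71.5 kcal/mol; in free energy it stands at 68.6 kcal/mol: a correction of -2.9 kcal/mol. Among 49 steps of this class the correction runs from -3.2 kcal/mol to -1.0 kcal/mol in four cases of five, with -1.8 kcal/mol as its median; the step told here lies inside that range. The rule to carry over: electronic barrier less 1.8 kcal/mol gives the barrier in free energy, within 1.4 kcal/mol for at least four in five counted steps. Checked on this step itself: 69.7 kcal/mol from the rule, 68.6 kcal/mol from the calculation, a distance of 1.1 kcal/mol, inside the margin.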